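Here is the reaction, `FC(F)(F)c1ccc([C:6]([CH:4]=[C:8]=[O:5])=[O:3])cc1.C[C:1]#[CH:7]>>C[c:1]1[o:3][c:6](-c2ccc(C(F)(F)F)cc2)[cH:4][c:8](=[O:5])[cH:7]1`: how far along its path does the saddle point lie, and does this step go with others of its class?

Two bonds have to be made, O3-C1 and C8-C7, and what has to give way is multiple bonding in O3-C6, C4-C8 and C1-C7. The step drawn here, read from left to right, is a [4+2] cycloaddition of an alpha-oxoketene with an alkyne to a 4H-pyran-4-one.

Let us read the two molecules atom by atom, starting with the alpha-oxoketene `[O:5]=[C:8]=[CH:4][C:6](=[O:3])c1ccc(C(F)(F)F)cc1`. O3 is the oxygen of a ketone carbonyl and is double-bonded to C6. C6 is joined to C4 by a single bond. C4 carries one hydrogen and is double-bonded to C8, the ketene carbon, and C8 in turn is double-bonded to O5. C6 also bears an aromatic ring, a benzene ring with a trifluoromethyl group para to the point of attachment.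

The alkyne `[CH:7]#[C:1]C` is propyne. Its triple bond runs between C1 and C7. C1 bears the methyl group, and C7 bears the terminal hydrogen.

Now join the two. O3 goes to C1, the carbon with the methyl group, and C8 goes to C7, the carbon with the hydrogen. So a ring closes, and it has six members: O3, C1, C7, C8, C4 and C6. Four of these come from the alpha-oxoketene and two from the alkyne.

Look at what the drawing of the product `C[c:1]1[cH:7][c:8](=[O:5])[cH:4][c:6](-c2ccc(C(F)(F)F)cc2)[o:3]1` asks of the other bonds. C6-C4 rises to a double bond. O3-C6 drops to a single bond, and C4-C8 drops to a single bond as well. The triple bond C1-C7 ends as a double bond of the ring. O5 stays on C8 as the ring carbonyl.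

O3 is now the ring oxygen, bonded to C1 and C6, so the methyl group and the aromatic ring stand on the two carbons that flank it. C7 and C4 each carry their one hydrogen, and these two carbons flank C8. The trifluoromethyl group stays para on its aromatic ring, and none of its bonds changes.

Energies are electronic, at B3LYP-D3(BJ)/def2-SVP in the gas phase, counted from the complex of the two partners; how far a bond has come means the share made of its change in Wiberg bond order between the path's two ends. This step's barrier is 17.2 kcal/mol and its reaction energy -58.3 kcal/mol. The saddle point in numbers: O3-C1 2.36 Å (bond order 0.11) and C8-C7 1.97 Å (bond order 0.40). The 102 steps of its class, computed alike, have a median of 24% for how far the two forming bonds have come at the saddle point, and eight of ten lie between 15% and 27%; here it is 24% on the mean: this step lies inside that span. These steps split at their median reaction energy, -58.8 kcal/mol: the more downhill half has its saddle points at a median of 21%, the other half at 26%: in this class the bonds have come less far at the saddle points of the more downhill steps; this step is of the less downhill half. Its class beside two others computed alike, in the order of their median reaction energies; each gives that median and the median of how far the bonds have come at the saddle points: this step's class, 102 steps: -58.8 kcal/mol, 24%; a retro-Diels-Alder loss of dinitrogen from a 3,6-dihydropyridazine to a diene, 327 steps: -31.5 kcal/mol, 39%; a [2,3]-sigmatropic rearrangement of a propargylic sulfenate to an allenyl sulfoxide, 34 steps: +4.2 kcal/mol, 50%. Of every 100 steps of this step's class 0 have the bond in O3-C1's place further along at the saddle point, 81 the one in C8-C7's place, and in 19 the two are level or no call can be made; in this step C8-C7 is the further along. On a next step of this step's class allow for 9 points to either side of the class's median: eight of ten or more of its steps lie within that; less far the more downhill that next step is. At the more reliable ωB97M-V/def2-TZVP the median reaction energy for the [2,3]-sigmatropic rearrangement of a propargylic sulfenate to an allenyl sulfoxide would be about -4 kcal/mol in place of +4.2 kcal/mol, so over half of the steps counted for it are downhill, not uphill.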